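What does the step `CC1(O)C[C:9](C)(O)[C:2]1(N)[OH:8]>>CC(O)(C[CH:9](C)O)[C:2](N)=[O:8]` do to its bonds, and how high is its barrier? The ring of atoms in which the bonds change runs C9, C2, O8, H8 and back to C9, four atoms at the saddle point. A carbon-hydrogen bond forms, a carbon-carbon bond breaks, a hydrogen-oxygen bond breaks and a carbon-oxygen single bond becomes a double bond: this step and the other members of its class, steps that start from one molecule, taken from two public data sets and computed anew, share this pattern of bonds. The sorting looks at the changing bonds and at which of them share an atom, at nothing beyond in the molecule; the members hold up to 10 non-hydrogen atoms. The reactant `CC1(O)C[C:9](C)(O)[C:2]1(N)[OH:8]` is one molecule built on a ring of four carbon atoms, with three hydroxyl groups on that ring. Two ring members are labelled, C9 and C2, and they are bonded to each other. C9 carries a methyl group and a hydroxyl group, and its other ring neighbour is the methylene carbon. C2 carries an amino group and the hydroxyl group made up of O8 and H8, and its other ring neighbour is the carbon with the second methyl group and the third hydroxyl group. Neither C2 nor C9 bears a hydrogen in the reactant. C9-C2, the ring bond between them, breaks, and the ring opens. O8-H8 breaks too. C9-H8 forms, and C2-O8 rises to a double bond. The product `C[CH:9](O)CC(C)(O)[C:2](N)=[O:8]` is an open chain. New in it are a primary amide at C2, which now bears the carbonyl oxygen O8, the amino group and one chain carbon, and a carbon-hydrogen bond at C9, which now bears the former H8 along with its methyl and hydroxyl groups and the methylene carbon. Measured from the minimum at the reactant end of the path, the two barriers share one level, B3LYP-D3(BJ)/def2-SVP in the gas phase, which also gave geometries and harmonic frequencies; in this class one molecule passes through the saddle point. Vibrations keep half a quantum each even at absolute zero: the zero-point energy; its change on the way to the saddle point goes into the barrier. A correction of -3.6 kcal/mol leads from this step's barrier of 54.5 kcal/mol in electronic energy to 50.9 kcal/mol with zero-point energy. 191 of this class's steps give a median correction of -4.9 kcal/mol; their middle four fifths span -5.7 kcal/mol to -3.9 kcal/mol; the step told here lies over that range. For a further step of the class: its electronic barrier less 4.9 kcal/mol, margin 1.0 kcal/mol: enough in at least four of five counted steps. On this step the rule predicts 49.6 kcal/mol, the calculation finds 50.9 kcal/mol, 1.3 kcal/mol away, outside the margin.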